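We start at the whiteboard with a ring of four atoms, the ring in which the bonds change at the saddle point of this step: `C/[C:2](N)=[CH:3]/[C:4](N)=[C:9](N)N>>C[C:2]1(N)[C:9](N)(N)[C:4](N)=[CH:3]1`. Let us read the left side atom by atom. C2 carries a methyl group and an amino group, C3 a hydrogen, C4 one amino group and C9 two amino groups. C2-C3 and C9-C4 are drawn as double bonds, and C4-C3 as a single bond between them. On the right, C2 is joined to C9, so a ring of four carbons closes. Going across, C9-C2 forms, C9-C4 drops to a single bond, C2-C3 drops to a single bond and C4-C3 rises to a double bond.

We have the saddle point and the minima on both sides as optimised at B3LYP-D3(BJ)/def2-SVP in the gas phase. Every other level we bring in today is a single point on those three structures. So we have three questions for the board. How high is the saddle point above the open chain? Where does the closed ring lie against that chain? And how far do these two numbers differ from one level to the next?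

What follows is electronic energy at B3LYP-D3(BJ)/def2-SVP in the gas phase wherever nothing else is named, with each barrier counted from the minimum at the reactant end of the path. For the climb from the open chain, the calculation has a barrier in electronic energy above the minimum at the reactant end of the path at B3LYP-D3(BJ)/def2-SVP in the gas phase that comes to 49.6 kcal/mol. For the ring against the chain, we write down a reaction energy in electronic energy between the minima at the two ends of the path at B3LYP-D3(BJ)/def2-SVP in the gas phase that comes to 19.7 kcal/mol.

Now we keep the structures as they are and change the energy evaluation, taking B3LYP/def2-SVP next. The climb now reads as a barrier in electronic energy above the minimum at the reactant end of the path at B3LYP/def2-SVP//B3LYP-D3(BJ)/def2-SVP in the gas phase that comes to 51.3 kcal/mol. Beside it on the board goes a reaction energy in electronic energy between the minima at the two ends of the path at B3LYP/def2-SVP//B3LYP-D3(BJ)/def2-SVP in the gas phase that comes to 20.9 kcal/mol. We note the shift as well: in electronic energy in the gas phase, the change from B3LYP-D3(BJ)/def2-SVP to B3LYP/def2-SVP//B3LYP-D3(BJ)/def2-SVP raises the barrier, counted from the minimum at the reactant end of the path, by 1.6 kcal/mol.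

Then we turn to a different functional and a different basis set in one move, with M06-2X/def2-TZVP. Here the climb is a barrier in electronic energy above the minimum at the reactant end of the path at M06-2X/def2-TZVP//B3LYP-D3(BJ)/def2-SVP in the gas phase that comes to 51.1 kcal/mol. The two ends of the path stand apart by a reaction energy in electronic energy between the minima at the two ends of the path at M06-2X/def2-TZVP//B3LYP-D3(BJ)/def2-SVP in the gas phase that comes to 16.5 kcal/mol. The last entry on the board is the shift: in electronic energy in the gas phase, the change from B3LYP-D3(BJ)/def2-SVP to M06-2X/def2-TZVP//B3LYP-D3(BJ)/def2-SVP raises the barrier, counted from the minimum at the reactant end of the path, by 1.5 kcal/mol.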